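Two small molecules meet in this step. The first, `O[CH2:8][OH:6]`, has a carbon C8 that bears two hydroxyl groups and two hydrogens; one of these hydrogens is H8, and one hydroxyl group is O6 with its hydrogen H6. The second, `C[C:7](=[O:4])O`, has a carbon C7 that bears a methyl group, a hydroxyl group and the doubly bonded oxygen O4. The labelled reaction is `O[CH2:8][OH:6].C[C:7](O)=[O:4]>>O[CH:8]=[O:6].C[CH:7](O)[OH:4]`. Two hydrogens change owner. C8-H8 breaks and H8-C7 forms, which carries a carbon-bound hydrogen from one carbon to the other. O6-H6 breaks and H6-O4 forms, which carries a hydroxyl hydrogen from one oxygen to the other. In the drawn structures C8-O6 rises to a double bond and C7-O4 drops to a single bond. The products are `[O:6]=[CH:8]O` and `C[CH:7](O)[OH:4]`. The six reacting atoms C8, H8, C7, O4, H6 and O6 close a ring in the transition state.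

From the structures alone, the forecaster reasoned that the two hydrogens are unlike. It thought that the polar hydroxyl hydrogen H6 would move at low cost and therefore early. The forecaster argued that this shift should polarise both partners, and that the polarisation would then drive the transfer of H8 as a hydride. O6-H6 was thus expected to change before H8-C7. No intermediate was expected, so the path should run in one stage. The forecaster judged C7 a poor place for a hydride to land, since it thought that the neighbouring hydroxyl group and the methyl group would deactivate it. The barrier should therefore be high, and the transition state was guessed to be central.

Two conventions are needed for the walk along the path: by bond order is meant the Wiberg bond order in the IAO basis. Further, energies are given in electronic energy at B3LYP-D3(BJ)/def2-SVP in the gas phase, unless something else is named, and a barrier is counted from the complex of the two partners.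

The place to look on the reactant side of the summit is the pair of bonds that still hold the two hydrogens, set against the two contacts across the ring: at 24% of the stretch of the path in which the bonds change the electronic energy at B3LYP-D3(BJ)/def2-SVP in the gas phase is 36.5 kcal/mol above the complex of the two partners, with H8-C7 at 1.59 Å (bond order 0.18), H6-O4 at 1.39 Å (0.23), C8-H8 at 1.18 Å (0.74), O6-H6 at 1.03 Å (0.63). Beyond this point lies the summit, and the calculation locates it on the path: the transition state comes at 37% of the stretch of the path in which the bonds change. The calculation gives for its height a 45.2 kcal/mol barrier in electronic energy above the complex of the two partners at B3LYP-D3(BJ)/def2-SVP in the gas phase. With the second functional on the same geometry the calculation gives a 48.5 kcal/mol barrier in electronic energy above the complex of the two partners at ωB97M-V/def2-TZVP//B3LYP-D3(BJ)/def2-SVP in the gas phase. On the height, the blind forecast of 40.0 kcal/mol for the barrier in electronic energy above the complex of the two partners at B3LYP-D3(BJ)/def2-SVP in the gas phase came out 5.2 kcal/mol too low. On the position, the blind forecast that the transition state would be central holds: judged by how far the bond changes have come, the transition state is central.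

What to look at next is the same four distances on the product side of the summit, where each hydrogen can be assigned to its owner by length and bond order: at 50% of the stretch of the path in which the bonds change the electronic energy at B3LYP-D3(BJ)/def2-SVP in the gas phase is 39.1 kcal/mol above the complex of the two partners, with H8-C7 at 1.18 Å (bond order 0.69), H6-O4 at 1.01 Å (0.66), C8-H8 at 1.56 Å (0.22), O6-H6 at 1.42 Å (0.20).

How are the two transfers timed against each other? For the two new bonds the calculation finds that along the path H6-O4 and H8-C7 change together. On the sequence of the hydroxyl bond and the new bond to carbon, the blind forecast that O6-H6 would change before H8-C7 along the path stays open: the calculation does not settle it. On the form of the path, the forecast that the path would run in one stage holds: the path has a single stage.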